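Reading the drawing for what sits on and next to the reacting atoms: `C[C:5](C)=[S+:2][O-:8].COCC[C:1]#[CH:6]>>COCC[C:1]1=[CH:6][C:5](C)(C)[S:2][O:8]1`. C5 carries two methyl groups and a double bond to S2, and S2 carries O8, with the positive formal charge on S2 and the negative one on O8. In the other partner, C1 and C6 are the two ends of the triple bond. C6 has a hydrogen, and C1 has the chain that runs through two methylene groups to a methoxy group.

The step drawn here, read from left to right, is a 1,3-dipolar cycloaddition of a sulfine (a thiocarbonyl oxide) to an alkyne.

In the product `COCC[C:1]1=[CH:6][C:5](C)(C)[S:2][O:8]1`, C5-C6 and O8-C1 are new bonds, and C5-S2 drops to a single bond. The triple bond between C1 and C6 is a double bond there, and the five-membered ring runs C1, C6, C5, S2, O8. So O8 ends up bonded to the carbon with the chain, and the carbon with the two methyl groups ends up bonded to the carbon with the hydrogen.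

At the saddle point the reacting atoms form a ring of five atoms. The saddle point and the minima on both sides were optimised at B3LYP-D3(BJ)/def2-SVP in the gas phase, and every other level in these notes is a single point on those structures.

Open questions: how high is the barrier at the geometry's own level, and what is the reaction energy there? With the structures kept, where does the barrier land with another basis set? And where with another functional on top of that?

Unless the sentence names something else, read every energy as electronic energy at B3LYP-D3(BJ)/def2-SVP in the gas phase and every barrier as measured from the separated molecules. The climb to the saddle point comes out as a barrier of 14.4 kcal/mol at B3LYP-D3(BJ)/def2-SVP in the gas phase, in electronic energy, above the separated molecules. For the whole step, from left to right, the calculation arrives at a reaction energy of -60.4 kcal/mol at B3LYP-D3(BJ)/def2-SVP in the gas phase, in electronic energy, between the separate, relaxed molecules of the two sides.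

Basis set next. B3LYP-D3(BJ)/6-31G(d) keeps the functional of the geometry's level and swaps the basis set. That single point returns a barrier of 13.5 kcal/mol at B3LYP-D3(BJ)/6-31G(d)//B3LYP-D3(BJ)/def2-SVP in the gas phase, in electronic energy, above the separated molecules. For the whole step it returns a reaction energy of -59.5 kcal/mol at B3LYP-D3(BJ)/6-31G(d)//B3LYP-D3(BJ)/def2-SVP in the gas phase, in electronic energy, between the separate, relaxed molecules of the two sides. With B3LYP-D3(BJ)/def2-SVP as the reference, B3LYP-D3(BJ)/6-31G(d)//B3LYP-D3(BJ)/def2-SVP moves the barrier, counted from the separated molecules, by no more than 0.9 kcal/mol, in electronic energy in the gas phase: the two values count as about the same.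

Now the functional. The single point with the other functional comes to a barrier of 22.1 kcal/mol at B3LYP/6-31G(d)//B3LYP-D3(BJ)/def2-SVP in the gas phase, in electronic energy, above the separated molecules. Beside it stands a reaction energy of -51.4 kcal/mol at B3LYP/6-31G(d)//B3LYP-D3(BJ)/def2-SVP in the gas phase, in electronic energy, between the separate, relaxed molecules of the two sides. With B3LYP-D3(BJ)/def2-SVP as the reference, B3LYP/6-31G(d)//B3LYP-D3(BJ)/def2-SVP gives a barrier, counted from the separated molecules, that is 7.7 kcal/mol higher, in electronic energy in the gas phase. Outside that comparison, ωB97M-V/def2-TZVP, which benchmarks usually find more accurate, gives this step a barrier of 24.1 kcal/mol and a reaction energy of -48.2 kcal/mol on the same geometries.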